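On the board we have a five-membered furan ring that carries a methoxy group next to its ring oxygen, and beside it a small nitroso compound, a methyl group on a nitrogen-oxygen double bond. Here is the whole reaction: `CO[c:6]1o[cH:8][cH:7][cH:9]1.C[N:2]=[O:3]>>CO[C@:6]12O[C@H:8]([CH:7]=[CH:9]1)[O:3][N:2]2C`. To name the two, partner A is `CO[c:6]1[cH:9][cH:7][cH:8]o1`, which bears C6, C7, C8 and C9, and partner B is `C[N:2]=[O:3]`, which bears N2 and O3. As drawn, two new bonds form, C6-N2 and C8-O3, and the reacting atoms close a ring of six atoms in an exo arrangement. Before we read anything at the start, at the reactant end of the path the two partners lie side by side in one complex.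

The Wiberg bond orders (IAO basis, at B3LYP-D3(BJ)/def2-SVP) of the bonds that change, each at the reactant end of the path, at the transition state and at the product end: C6-N2 0.02, 0.62, 0.90; C8-O3 0.02, 0.39, 0.91; C9-C7 1.24, 1.67, 1.91; C6-C9 1.53, 1.10, 0.95; C7-C8 1.65, 1.20, 0.97; N2-O3 1.89, 1.30, 0.95.

C6 is the ring carbon that bears the methoxy group, and C8 is the unsubstituted carbon on the other side of the ring oxygen; in the calculation, among the bonds that form or break the one furthest along at the transition state is C6-N2, which forms, at 69% of its change in bond order; the one least far along is C8-O3, which forms, at 42%. Over the bonds that form or break (C6-N2 and C8-O3), and not over those that only change their order, the synchronicity at the transition state comes to 0.76; at 1 all of them would have gone through the same share of their change in bond order.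

Again reactant end, transition state, product end of the path: the labelled atoms' IAO charges, at B3LYP-D3(BJ)/def2-SVP, in e: C6 0.36, 0.42, 0.46; C9 -0.28, -0.19, -0.17; C7 -0.18, -0.12, -0.16; C8 0.00, 0.09, 0.25; N2 0.07, -0.04, -0.14; O3 -0.24, -0.38, -0.34.

O3 is the terminal oxygen of the nitroso group, with N2 as its only neighbour in the drawing, and we see that on the way to the transition state O3 has become more negative by 0.14 e: the largest such shift among the labelled atoms. For the furan ring with its methoxy group as one unit, the computed picture is that partner A as a whole bears a net charge of +0.32 e at the transition state: it has given up that much negative charge to the other partner. The Wiberg orders of an atom's own changing bonds, summed at the reactant end of the path, then at the transition state, then at the product end: O3 (C8-O3 and N2-O3): 1.91, 1.69, 1.86, with its lowest value at the transition state.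

For the passage of the furan and the nitroso group through this six-atom ring, the calculation gives a barrier of 20.2 kcal/mol in electronic energy above the separated molecules at ωB97M-V/def2-TZVP//B3LYP-D3(BJ)/def2-SVP in the gas phase.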